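`CC(=O)/[CH:5]=[N+:9](/C)[O-:1].CC(=O)O[CH:4]=[CH2:6]`

The reacting atoms O1, N9, C5, C6 and C4 form a ring of five atoms at the transition state, which has the endo shape, with the carbonyl group on C5 turned s-trans to the C5-N9 double bond. Three of these atoms come from `CC(=O)/[CH:5]=[N+:9](/C)[O-:1]`. There O1 carries the formal negative charge, N9 carries the formal positive charge and a methyl group, and C5 carries an acetyl group. The other two come from `CC(=O)O[CH:4]=[CH2:6]`, in which C4 bears the acetoxy group and C6 is the unsubstituted methylene end of the double bond. The whole change is `CC(=O)/[CH:5]=[N+:9](/C)[O-:1].CC(=O)O[CH:4]=[CH2:6]>>CC(=O)O[C@@H:4]1[O:1][N:9](C)[C@@H:5](C(C)=O)[CH2:6]1`.

Read off the drawn structures, two new bonds close the ring. C5-C6 forms between the acetyl-bearing carbon and the methylene end. O1-C4 forms between the oxygen and the acetoxy-bearing carbon. C5-N9 drops to a single bond, and C6-C4 drops to a single bond as well. In the product `CC(=O)O[C@H:4]1[CH2:6][C@H:5](C(C)=O)[N:9](C)[O:1]1` the formal charges on N9 and O1 are gone, and both C4 and C5 have become stereocentres of a saturated five-membered ring.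

Several things are left open by the drawing. How long are the two new bonds at successive points of the path, and what does each point cost in energy? Where along the path does the transition state lie? How high is the barrier? Do the bond changes come in one stage or in several?

Two conventions are needed for the answers. On the energies, barriers are counted from the complex of the two partners; unless something else is named they are given in electronic energy, in the gas phase, at B3LYP-D3(BJ)/def2-SVP. On the extent of bonding, bond orders are Wiberg bond orders in the IAO basis.

The path is followed from the reactant end, with attention on the two gaps that have to close, the one between C5 and C6 and the one between O1 and C4. On the reactant side of the path, at 24% of the stretch of the path in which the bonds change the electronic energy at B3LYP-D3(BJ)/def2-SVP in the gas phase is 13.3 kcal/mol above the complex of the two partners, with C5-C6 at 2.45 Å (bond order 0.13), O1-C4 at 2.36 Å (0.12).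

The next thing to locate is the top of the profile. In the calculation, the transition state comes at 50% of the stretch of the path in which the bonds change, and judged by how far the bond changes have come, the transition state is central. The energy at this saddle point corresponds to a barrier of 19.5 kcal/mol in electronic energy above the complex of the two partners at B3LYP-D3(BJ)/def2-SVP in the gas phase. A single-point energy on the same geometry yields a barrier of 21.9 kcal/mol in electronic energy above the complex of the two partners at ωB97M-V/def2-TZVP//B3LYP-D3(BJ)/def2-SVP in the gas phase.

The progress of each new bond can be placed on the same scale. For the carbon-carbon bond, C5-C6 reaches half of its change at 54% of the stretch of the path in which the bonds change; for the carbon-oxygen bond, O1-C4 reaches half of its change at 61% of that stretch. As for the shape of the profile, along the path the bonds change in one stage.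

What remains is the product end, where the quantities to read are the lengths of the two ring bonds and the energy of the closed ring: at 99% of the stretch of the path in which the bonds change the electronic energy at B3LYP-D3(BJ)/def2-SVP in the gas phase is 12.3 kcal/mol below the complex of the two partners, with C5-C6 at 1.59 Å (bond order 0.94), O1-C4 at 1.53 Å (0.89).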